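`O=[CH:2][C:3](=O)O[CH:1]=[O:5]`

You are looking at a small molecule with two formyl groups next to the reacting atoms: one stands on the carbonyl carbon C3, the other on the oxygen bonded to C3. The step as drawn is `O=[CH:2][C:3](=O)O[CH:1]=[O:5]>>O=[CH:2][O:5][C@H:1]1O[C:3]1=O`. A class here gathers steps in which the same bonds change; in this step a carbon-carbon bond forms, a carbon-oxygen bond forms, a carbon-carbon bond breaks and a carbon-oxygen double bond becomes a single bond; its fellow members are steps that start from one molecule, from two public data sets, recomputed here. For the class it counts which bonds change and which of them share an atom, nothing else in the molecule; no member has more than 10 non-hydrogen atoms. What does each reacting atom carry at the start? C3 bears its own doubly bound oxygen, the bridging oxygen and C2. C2 is a formyl carbon with one hydrogen and a doubly bound oxygen of its own. C1, the other formyl carbon, bears one hydrogen, the bridging oxygen and O5, its doubly bound partner. Which bonds change? The C3-C2 bond breaks, and C2 takes its hydrogen and its oxygen with it. The C2-O5 bond forms, and the C1-O5 bond drops to a single bond. The C3-C1 bond forms as well. What is new in the product? A ring of three atoms now stands there, closed from C1, C3 and the bridging oxygen. C1 has become a stereocentre and bears a formate group through O5, and C3 has only its doubly bound oxygen outside the ring. Barriers from the minimum at the reactant end of the path, in electronic energy, in the gas phase, on geometries optimised at B3LYP-D3(BJ)/def2-SVP. The barrier of this step: 82.1 kcal/mol at B3LYP/def2-SVP; 82.3 kcal/mol at B3LYP-D3(BJ)/def2-SVP; the move, +0.2 kcal/mol. That move has a median of -0.1 kcal/mol in its class (119 steps computed alike) and runs from -1.0 kcal/mol to +0.4 kcal/mol in eight of ten: this step lies inside that span. Between B3LYP/def2-SVP and B3LYP-D3(BJ)/def2-SVP the class's median move is small, -0.1 kcal/mol: on a next step of this class computed alike it is the allowance that counts: 0.9 kcal/mol around the barrier at B3LYP/def2-SVP with the median added, as in eight of ten or more of these steps. Left as it stands, this step's 82.1 kcal/mol at B3LYP/def2-SVP lies 0.2 kcal/mol from its barrier at B3LYP-D3(BJ)/def2-SVP; the sum with the median, 82.0 kcal/mol, is 0.3 kcal/mol off, within the allowance; on this step the median added makes the miss larger, not smaller. This step is one of the 119 steps counted.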